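Which bonds change in each of the two reactions that follow, and what does the calculation give for the height of the climb in each of them? The first reaction as drawn is `N[O:10][CH3:2].CO[C:1]#[N:4]>>CO/[C:1](=[N:4]/[CH3:2])[O:10]N`, and the second reaction as drawn is `C=C(N(C)N)[CH:11]=[O:6].[H][H]>>C=C(N(C)N)[CH2:11][OH:6]`.

On the left of the first reaction stand `N[O:10][CH3:2]` and `CO[C:1]#[N:4]`. The molecule with the amino group has its oxygen, O10, between that amino group and the methyl carbon C2. Its neighbour on the left of the arrow is a cyano group with a methoxy group on its carbon: C1 carries the methoxy oxygen and is tied to the nitrogen N4 by a triple bond. The four reacting atoms are C2, O10, C1 and N4. Among them, two bonds form and one breaks. C2-O10 breaks, and the methyl carbon is no longer attached to oxygen. C2-N4 forms, and the same methyl carbon is now bonded to the nitrogen. O10-C1 forms, and the oxygen that carries the amino group is now bonded to the carbon of the former cyano group. C1-N4 drops from a triple bond to a double bond. The amino group on O10 and the methoxy group on C1 come through unchanged. In the product, C1 carries the methoxy oxygen, O10 with its amino group, and the double bond to N4, and N4 carries the methyl carbon C2. At the transition state these reacting atoms form a ring of four atoms, running from C2 through O10 and C1 to N4 and closing back on C2.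

All barriers here stand at ωB97M-V/def2-TZVP on geometries from B3LYP-D3(BJ)/def2-SVP in the gas phase; each barrier is counted from the separated molecules. Temperature 298.15 K; zero-point and thermal terms from a frequency calculation at B3LYP-D3(BJ)/def2-SVP. The barrier of the first reaction, kind by kind, in kcal/mol: 66.7 (electronic energy), 66.2 (with zero-point energy), 65.6 (enthalpy), 77.9 (free energy, harmonic, 1 atm), 76.4 (free energy, low modes after Grimme, 1 M).

The second reaction starts from `C=C(N(C)N)[CH:11]=[O:6]` and `[H][H]`. The organic reactant has an aldehyde group, with C11 double-bonded to O6. The aldehyde carbon C11 hangs on a carbon that also bears a methylene end and a nitrogen, and that nitrogen carries a methyl group and an amino group. The other reactant is molecular hydrogen, Ha bonded to Hb. In the second reaction Ha-Hb breaks. C11-Hb forms, and O6-Ha forms. C11-O6 drops to a single bond. Each hydrogen goes to one end of the former carbon-oxygen double bond: Hb to the carbon C11 and Ha to the oxygen O6. The aldehyde group has become an alcohol group, with two hydrogens on C11 and one on O6. The methylene end with its carbon-carbon double bond and the nitrogen with its methyl and amino groups come through unchanged. At the transition state of the second reaction, C11, O6, Ha and Hb form a ring of four atoms.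

For the second reaction, in kcal/mol: 71.0 in electronic energy, 73.7 with zero-point energy, 71.9 as an enthalpy, 80.6 as a free energy (harmonic, 1 atm), 78.8 as a free energy (low modes after Grimme, 1 M). From 1 atm to 1 M both free-energy barriers fall by 1.9 kcal/mol at 298.15 K (RT ln 24.46): in each reaction two molecules become one saddle point. The low modes' treatment after Grimme moves the first reaction's barrier by about +0.3 and the second's by about +0.1 kcal/mol in the last step, apart from the standard state.

Set next to each other, the two drawings share a common shape. In each, a single bond breaks and its two fragments add across a multiple bond between carbon and a heteroatom: one fragment goes to the carbon, the other to the heteroatom. Each drawing has two bonds forming and one breaking, and each transition state holds a ring of four atoms. The multiple bond differs: a carbon-nitrogen triple bond in the first reaction, a carbon-oxygen double bond in the second reaction. The substituents differ as well: a methoxy group stands on the reacting carbon of the first reaction, and a carbon with a methylene end and a substituted nitrogen stands on the reacting carbon of the second reaction. The bond that breaks in the second reaction has hydrogen at both ends, and the bonds that change in the first reaction join heavy atoms alone.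

Across the pair, in the second reaction a hydrogen is among the atoms whose bonds form or break, in the first reaction none is; both start from two molecules and end as one; the two are paired because their electronic barriers lie within 5.0 kcal/mol, their heavy atoms within three, they share no molecule and are not of one class. The second reaction's barrier is the higher in both: by 4.3 kcal/mol in electronic energy and by 2.4 kcal/mol in free energy (low modes after Grimme, 1 M), a gap narrower by 1.9 kcal/mol. Step by step, the first reaction's barrier less the second's changes by -3.2 with zero-point energy, by +1.2 on the way to enthalpy, by +3.6 on the way to free energy and by +0.3 kcal/mol in the last step; a plus raises the first reaction's barrier against the second's. No other step moves the gap as far as the step to free energy does; in 42 of every 100 pairs of this kind (a hydrogen at the changing bonds in one reaction alone; both from two molecules to one) chosen as this one is, computed alike, in which one step leads at all, the same step leads; what the step to free energy gives, zero-point energy takes back in part. Going from enthalpy to free energy (harmonic, 1 atm) moves the first reaction's barrier by +12.3 and the second reaction's by +8.7 kcal/mol: the first reaction's step is the higher by 3.6 kcal/mol. Of the first reaction's step of +12.3 kcal/mol from enthalpy to free energy (harmonic, 1 atm), translation gives +10.6, rotation +5.2, the vibrations -3.5 kcal/mol. The second reaction: translation +8.3, rotation +0.9, vibrations -0.5 kcal/mol: together the step of +8.7 kcal/mol from enthalpy to free energy (harmonic, 1 atm). From the motion of whole molecules (translation and rotation) come 6.6 kcal/mol between the two steps, and 3.0 kcal/mol of that is taken back by the vibrations; the larger of the two differences comes from the motion of whole molecules in 82 of 100 pairs of this kind in which this step leads. In this pair the two zero-point steps stand the other way round; in 67 of 100 pairs of this kind the zero-point step is the lower where a hydrogen is among the atoms whose bonds form or break; this share is counted over all pairs of the kind, and asks only which zero-point step is the lower.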